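Which bonds change in `Fc1c(F)c(F)c(/[N:3]=[CH:4]/[CH:7]=[CH:1]\[CH3:9])c(F)c1F>>Fc1c(F)c(F)c([NH:3]/[CH:4]=[CH:7]\[CH:1]=[CH2:9])c(F)c1F`, and what barrier does the step carry? N3 carries a pentafluorophenyl ring, a six-membered carbon ring with fluorine on each of the five carbons that are not bonded to N3, and N3 is double-bonded to C4. Neither molecule bears a formal charge. Across the double bond C4-N3, the ring on N3 stands trans to C7. C4 bears one hydrogen and is singly bonded to C7; C7 bears one hydrogen and is double-bonded to C1; C1 bears one hydrogen and the methyl carbon C9, which carries H9 and two further hydrogens. The step drawn here, read from left to right, is a [1,5] sigmatropic shift of hydrogen from a methyl group, cis to the imine carbon and facing the lone pair of nitrogen, to the nitrogen of a 1-azadiene, giving a dienamine. The bond H9-C9 breaks and the bond H9-N3 forms. Along the chain between these two ends, C4-N3 drops to a single bond, C7-C4 rises to a double bond, C1-C7 drops to a single bond and C9-C1 rises to a double bond. New in the product are the N-H bond at N3, which now bears the former H9, the ring and C4, and the methylene end at C9, which bears two hydrogens; across C7-C4, N3 and C1 stand cis. Barriers from the reactant at its lowest located minimum, in electronic energy, in the gas phase, on geometries optimised at B3LYP-D3(BJ)/def2-SVP. Between M06-2X/def2-TZVP and ωB97M-V/def2-TZVP this step's barrier moves by +0.8 kcal/mol: from 27.9 kcal/mol to 28.7 kcal/mol. In its class the 193 steps computed alike have a median move of +0.5 kcal/mol; eight of ten are found in the span from +0.2 kcal/mol to +0.8 kcal/mol: this step lies at the upper edge of that span. Take the barrier at M06-2X/def2-TZVP of a next step computed alike and add the median of its class; the barrier at ωB97M-V/def2-TZVP should lie within 0.3 kcal/mol of that: among the steps counted the allowance covered eight of ten or more. The bare distance between this step's two barriers is 0.8 kcal/mol; the class's median added gives a sum of 28.4 kcal/mol, 0.3 kcal/mol away: within the allowance. The 193 steps counted include this step.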